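`C[B:7](c1ccc(F)cc1)[CH2:9][C:8]#[N:1]`

Start with what sits on the reacting atoms. Boron B7 carries a methyl group and a fluorophenyl ring, and both are still on it at the right-hand side of the drawing. Its remaining bond goes to the methylene carbon C9, and C9 is joined to the cyano group, C8 and N1. Here is the step as drawn: `C[B:7](c1ccc(F)cc1)[CH2:9][C:8]#[N:1]>>C[B:7](c1ccc(F)cc1)[N:1]=[C:8]=[CH2:9]`. As drawn, from left to right, this step is a 1,3 shift of boron from carbon to nitrogen in alpha-boryl nitriles.

Reading across, B7-N1 forms and B7-C9 breaks. C9-C8 rises to a double bond. C8-N1 is drawn triple on the left and double on the right. C8 stands between the carbon that boron leaves and the nitrogen where it arrives, and the chain ends up with two double bonds in a row.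

A synthetic chemist holding this boron compound has plain questions. How high is the barrier to this step? What is the energy difference between the two ends? And how far do those answers differ from level to level on the same structures?

The saddle point and the minima on both sides were optimised at B3LYP-D3(BJ)/def2-SVP in gas phase, and each other level here is a single point on those structures. Unless the sentence names something else, read every energy as electronic energy at B3LYP-D3(BJ)/def2-SVP in the gas phase and every barrier as measured from the reactant at its lowest located minimum. For this step, the calculation gives a 29.0 kcal/mol barrier in electronic energy above the reactant at its lowest located minimum at B3LYP-D3(BJ)/def2-SVP in the gas phase. Across the whole step there is a -6.4 kcal/mol reaction energy in electronic energy between the reactant and the product, each at its lowest located minimum at B3LYP-D3(BJ)/def2-SVP in the gas phase.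

Now the other levels, one at a time, beginning with the same basis set and a change of functional. Here the saddle point stands at a 30.3 kcal/mol barrier in electronic energy above the reactant at its lowest located minimum at B3LYP/def2-SVP//B3LYP-D3(BJ)/def2-SVP in the gas phase. Across the whole step comes a -7.5 kcal/mol reaction energy in electronic energy between the reactant and the product, each at its lowest located minimum at B3LYP/def2-SVP//B3LYP-D3(BJ)/def2-SVP in the gas phase. In electronic energy in the gas phase, the change from B3LYP-D3(BJ)/def2-SVP to B3LYP/def2-SVP//B3LYP-D3(BJ)/def2-SVP raises the barrier, counted from the reactant at its lowest located minimum, by 1.3 kcal/mol.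

Next the functional stays and the basis set changes. The saddle point now stands at a 30.7 kcal/mol barrier in electronic energy above the reactant at its lowest located minimum at B3LYP-D3(BJ)/def2-TZVP//B3LYP-D3(BJ)/def2-SVP in the gas phase. The two ends are separated by a -4.0 kcal/mol reaction energy in electronic energy between the reactant and the product, each at its lowest located minimum at B3LYP-D3(BJ)/def2-TZVP//B3LYP-D3(BJ)/def2-SVP in the gas phase. In electronic energy in the gas phase, the change from B3LYP-D3(BJ)/def2-SVP to B3LYP-D3(BJ)/def2-TZVP//B3LYP-D3(BJ)/def2-SVP raises the barrier, counted from the reactant at its lowest located minimum, by 1.7 kcal/mol.

The remaining level keeps that basis set and brings in another functional. For the saddle point it gives a 30.2 kcal/mol barrier in electronic energy above the reactant at its lowest located minimum at ωB97X-D/def2-TZVP//B3LYP-D3(BJ)/def2-SVP in the gas phase. For the two ends it gives a -0.2 kcal/mol reaction energy in electronic energy between the reactant and the product, each at its lowest located minimum at ωB97X-D/def2-TZVP//B3LYP-D3(BJ)/def2-SVP in the gas phase. In electronic energy in the gas phase, the change from B3LYP-D3(BJ)/def2-SVP to ωB97X-D/def2-TZVP//B3LYP-D3(BJ)/def2-SVP raises the barrier, counted from the reactant at its lowest located minimum, by 1.2 kcal/mol.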